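Read the groups at the reacting atoms straight off this drawing: `C=[C:7]=[CH:4][CH:2](C)[C:9](C)(C)[CH3:8]>>C[C:9](C)=[CH2:8].C=[CH:7]/[CH:4]=[CH:2]/C`. What changes in this step is this: a carbon-hydrogen bond forms, a carbon-carbon bond breaks, a carbon-hydrogen bond breaks, two carbon-carbon single bonds become double bonds and a carbon-carbon double bond becomes a single bond; the class of this step holds steps that start from one molecule, taken from two public data sets and computed anew, that share one pattern of such changes with it. For the class it counts which bonds change and which of them share an atom, nothing else in the molecule; no member has more than 10 non-hydrogen atoms.

What do you see on the left? You see one molecule, an allene with a branched hydrocarbon chain. C7 is the central allene carbon, with double bonds to an unlabelled methylene end and to C4. C4 bears one hydrogen and is joined to C2. C2 bears one hydrogen and a methyl group, and it is joined to C9. C9 is a quaternary carbon: it carries two methyl groups besides C8, another methyl carbon, and C8 holds H8.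

Which bonds change? C8-H8 breaks and C7-H8 forms. C9-C2 breaks, and the chain comes apart into two molecules. C9-C8 rises to a double bond, C2-C4 rises to a double bond, and C4-C7 drops to a single bond. At the saddle point the reacting atoms H8, C8, C9, C2, C4 and C7 form a ring of six atoms. What comes out? You get isobutene, built from C9, its two methyl groups and C8, and a diene in which C7 now bears the former H8.

Gas phase, electronic energies, barriers from the minimum at the reactant end of the path; the geometries come from B3LYP-D3(BJ)/def2-SVP. +1.5 kcal/mol: by so much this step's barrier moves from M06-2X/def2-TZVP, 57.9 kcal/mol, to ωB97M-V/def2-TZVP, 59.4 kcal/mol. Of its class 50 steps are computed alike: for them that move has a median of +1.3 kcal/mol, and eight of ten lie between -0.1 kcal/mol and +2.0 kcal/mol: this step lies inside that span. The class's median move, +1.3 kcal/mol, is smaller than the allowance, so it is the allowance that counts; the barrier at ωB97M-V/def2-TZVP of a next step computed alike is estimated by its barrier at M06-2X/def2-TZVP with the class's median added, give or take 1.4 kcal/mol: in the class itself that held for eight of ten or more of the steps. Taken as it is, this step's barrier at M06-2X/def2-TZVP misses the one at ωB97M-V/def2-TZVP by 1.5 kcal/mol; once the median is added the distance is 0.2 kcal/mol (the sum: 59.2 kcal/mol): within the allowance. This step is itself among the 50 steps counted.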